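`C[S@@:7]([CH2:8][CH3:3])=[N:2]S(=O)(=O)c1ccccc1Cl`

S7 has three partners as drawn: a methyl group, an ethyl group bonded through its methylene carbon C8, and N2, joined to S7 by a double bond. C3 is the methyl end of that ethyl group, and H3 is one of its three hydrogens. N2 bears a sulfonyl group, whose sulfur carries two oxygens and a benzene ring with a chlorine atom on the ring carbon next to the point of attachment. The reaction as drawn is `C[S@@:7]([CH2:8][CH3:3])=[N:2]S(=O)(=O)c1ccccc1Cl>>[CH2:3]=[CH2:8].C[S:7][NH:2]S(=O)(=O)c1ccccc1Cl`.

The step drawn here, read from left to right, is a syn elimination of a sulfilimine over five centres, the nitrogen taking the beta hydrogen, giving an alkene and a sulfenamide.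

What stands on each side? The left side is one molecule, the sulfilimine `[CH3:3][CH2:8][S@:7](C)=[N:2]S(=O)(=O)c1ccccc1Cl`, with S7 drawn as a stereocentre. The right side is two molecules: the alkene `[CH2:3]=[CH2:8]`, which is ethene built from C3 and C8, and the sulfenamide `C[S:7][NH:2]S(=O)(=O)c1ccccc1Cl`, in which S7 bears the methyl group and a single bond to N2, while N2 bears the former H3 and the sulfonyl group.

Which bonds are new, and which are gone? H3-N2 is the new bond. H3-C3 breaks, so H3 passes from C3 to N2. C8-S7 breaks as well, and the two carbons of the ethyl group leave S7 behind. C3-C8 rises to a double bond. The sulfur-nitrogen bond is drawn double on the left and single on the right.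

What sits on the two carbons on the right side? C3 and C8 each carry two hydrogens and have no other substituent.

By reaction energy is meant the difference between the separate, relaxed molecules of the two sides; one set of geometries, optimised at B3LYP-D3(BJ)/def2-SVP, serves both levels; the energies are electronic, in the gas phase.

This step's reaction energy reads 6.3 kcal/mol at M06-2X/def2-TZVP and 6.9 kcal/mol at ωB97M-V/def2-TZVP, a shift of +0.6 kcal/mol.

Within the class, over 39 counted steps, the median shift is +1.1 kcal/mol, with eight of ten between +0.5 kcal/mol and +1.5 kcal/mol; this step, one of those counted, lies inside that span.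

As to a further step of the class, the class's rule gives its reaction energy at ωB97M-V/def2-TZVP as the one at M06-2X/def2-TZVP plus 1.1 kcal/mol; the margin is 0.6 kcal/mol (how far the span above reaches from its median); it is the shift's spread that the margin measures: how near either level comes to the true value is another matter.

Applied to this step, the rule turns 6.3 kcal/mol into 7.4 kcal/mol (plus 1.1 kcal/mol), against 6.9 kcal/mol at ωB97M-V/def2-TZVP, a gap of 0.5 kcal/mol, inside the margin.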